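`C/[CH:2]=[C:6](\N)[C:5](N)=[C:9](N)N`

Question: what becomes of the bonds C9-C2, C5-C9, C5-C6 and C6-C2 in the step `C/[CH:2]=[C:6](\N)[C:5](N)=[C:9](N)N>>C[CH:2]1[C:9](N)(N)[C:5](N)=[C:6]1N`, how high is its barrier in two kinds of calculation, and what allowance does a next step of its class need?

The bonds that change in this step: a carbon-carbon bond forms, a carbon-carbon single bond becomes a double bond and two carbon-carbon double bonds become single bonds; the members of its class, steps that start from one molecule, drawn from a public data set and recomputed here, share this pattern. For the class it counts which bonds change and which of them share an atom, nothing else in the molecule; no member has more than 10 non-hydrogen atoms.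

The reactant is an open-chain diene whose four chain carbons run C2, C6, C5, C9, with double bonds C6-C2 and C5-C9 joined by the single bond C5-C6. C2 bears a methyl group and a hydrogen; C6 and C5 bear one amino group each, and C9 bears two. As drawn, the methyl group on C2 and the amino group on C6 stand on the same side of the C6-C2 double bond. C9-C2 forms between the two ends of the diene. C5-C9 drops to a single bond, C6-C2 drops to a single bond, and C5-C6 rises to a double bond. At the saddle point the reacting atoms C2, C6, C5 and C9 form a ring of four atoms. The product is a cyclobutene with a ring of four carbons, in which saturated C9 carries its two amino groups next to saturated C2 with its methyl group and hydrogen, and C5 and C6 each carry an amino group on the ring double bond.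

Counted from the minimum at the reactant end of the path: electronic energies, gas phase, geometries from B3LYP-D3(BJ)/def2-SVP throughout. -0.5 kcal/mol: by so much this step's barrier moves from B3LYP/def2-SVP, 37.2 kcal/mol, to B3LYP-D3(BJ)/def2-SVP, 36.7 kcal/mol. Of its class 388 steps are computed alike: for them that move has a median of -0.5 kcal/mol, and eight of ten lie between -1.2 kcal/mol and +0.1 kcal/mol: this step lies inside that span. The class's median move is small, -0.5 kcal/mol, so it is the allowance that counts; the barrier at B3LYP-D3(BJ)/def2-SVP of a next step computed alike is estimated by its barrier at B3LYP/def2-SVP with the class's median added, give or take 0.7 kcal/mol: eight of ten or more of the counted steps lay inside. Taken as it is, this step's barrier at B3LYP/def2-SVP misses the one at B3LYP-D3(BJ)/def2-SVP by 0.5 kcal/mol; once the median is added the distance is 0.0 kcal/mol (the sum: 36.7 kcal/mol): within the allowance. The 388 steps counted include this step.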